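The bond to make in `CO[C:3](=[O:2])[N-:7][N+:8]#[C:4]c1cccnc1>>CO[c:3]1[o:2][c:4](-c2cccnc2)[n:8][n:7]1` is C4-O2, and no bond has to break outright: C3-O2 drops to a single bond, N7-C3 rises to a double bond, and C4-N8 drops from a triple to a double bond. The starting material is a nitrile imine, an open chain with two formal charges side by side, the negative one on N7 and the positive one on its neighbour N8. N8 is triple-bonded to C4, the nitrile carbon, and C4 holds a pyridine ring, joined through the ring carbon meta to the ring nitrogen. At the other end of the chain, N7 holds the methoxycarbonyl group, whose carbon is C3 and whose carbonyl oxygen is O2. Walking along the chain from O2 to C4 means passing through C3, N7 and N8. The product carries no formal charge and has a new ring of five atoms, with one oxygen and two neighbouring nitrogens among them. In that ring, C3 now bears the methoxy group and C4 bears the pyridine ring.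

We have computed 31 reactions of this reaction's class ourselves and counted them into a card (the numbers of one class's reactions, counted together); as drawn, each of them is a ring closure of an N-acyl nitrile imine to a 1,3,4-oxadiazole; these reactions all start from a nitrile imine with a methoxycarbonyl group on the end nitrogen and a carbon group on the nitrile carbon. All energies here are electronic, at ωB97M-V/def2-TZVP//B3LYP-D3(BJ)/def2-SVP in the gas phase, and a barrier is measured from the minimum at the reactant end of the path. On the card the middle eight tenths of the barriers run from 6.4 kcal/mol to 7.9 kcal/mol, around a median of 7.0 kcal/mol. For a member left out, the estimate by the others' median lies 0.6 kcal/mol from its calculated barrier on the mean; it comes within two kcal/mol for 90% of the members. For this reaction, left out of the count, the card says 7.0 kcal/mol. Calculated, this reaction's barrier is 6.9 kcal/mol. Against the card's middle eight tenths this barrier lies inside the span. The estimate missed by 0.1 kcal/mol, too high; that is smaller than the card's mean error of 0.6 kcal/mol. At the saddle point, for C4-O2 eight of ten of the card's reactions have 2.17 Å to 2.24 Å, the card estimates 2.23 Å, and the calculation gives 2.24 Å.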